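In `O=[C:2]=[C:6](F)F.CC(C)(C(F)(F)F)[C:7]#[CH:3]>>CC(C)(C(F)(F)F)[C:7]1=[CH:3][C:6](F)(F)[C:2]1=O`, two bonds have to be made, C6-C3 and C2-C7. C6-C2 drops to a single bond, and the triple bond C7-C3 of the alkyne stands as a double bond in the product. As drawn, C6 carries the two fluorines and C2 the oxygen, while C3 carries a hydrogen and C7 a carbon bearing two methyl groups and the trifluoromethyl group. The step drawn here, read from left to right, is a [2+2] cycloaddition of a ketene with an alkyne to a cyclobutenone.

What, then, is the barrier of this step? How high is the saddle point in bare electronic energy, and what number stands in its place for each other kind of energy? What do other levels of theory give on the same structures, and what does a continuum medium do?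

A quoted barrier has to state its terms. Unless something else is named, an energy here is an electronic energy at ωB97M-V/def2-TZVP on geometries from B3LYP-D3(BJ)/def2-SVP in the gas phase and a barrier is counted from the separated molecules. On these terms, the calculation finds a 7.8 kcal/mol barrier in electronic energy above the separated molecules at ωB97M-V/def2-TZVP//B3LYP-D3(BJ)/def2-SVP in the gas phase.

The saddle point stays one and the same in what comes now; the quantity read at it is what changes. Next in line stands an 8.2 kcal/mol barrier in electronic energy with zero-point energy above the separated molecules at ωB97M-V/def2-TZVP//B3LYP-D3(BJ)/def2-SVP in the gas phase. The thermal correction then brings a 7.9 kcal/mol barrier in enthalpy above the separated molecules at ωB97M-V/def2-TZVP//B3LYP-D3(BJ)/def2-SVP in the gas phase.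

The free energy of activation is the difference in Gibbs free energy between the saddle point and the separated reactants, the quantity that enters a rate constant in transition-state theory. Its first value here is a 20.3 kcal/mol barrier in free energy (harmonic, 1 atm) above the separated molecules at ωB97M-V/def2-TZVP//B3LYP-D3(BJ)/def2-SVP in the gas phase. A change of standard state yields an 18.4 kcal/mol barrier in free energy (harmonic, 1 M) above the separated molecules at ωB97M-V/def2-TZVP//B3LYP-D3(BJ)/def2-SVP in the gas phase. A separate treatment of the low modes arrives at a 21.3 kcal/mol barrier in free energy (low modes after Grimme, 1 atm) above the separated molecules at ωB97M-V/def2-TZVP//B3LYP-D3(BJ)/def2-SVP in the gas phase. With both changes in place, the value is a 19.5 kcal/mol barrier in free energy (low modes after Grimme, 1 M) above the separated molecules at ωB97M-V/def2-TZVP//B3LYP-D3(BJ)/def2-SVP in the gas phase.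

The method is the next thing to vary. Keeping the structures of the saddle point and of the minima on both sides as B3LYP-D3(BJ)/def2-SVP gave them, the barrier in electronic energy above the separated molecules in the gas phase is 3.0 kcal/mol at B3LYP-D3(BJ)/def2-SVP, 6.4 kcal/mol at M06-2X/6-311+G(d,p), 4.2 kcal/mol at M06-2X/6-31G(d) and 7.8 kcal/mol at ωB97M-V/def2-TZVP. Two of these values can also be read as shifts. With B3LYP-D3(BJ)/def2-SVP as the reference, M06-2X/6-311+G(d,p)//B3LYP-D3(BJ)/def2-SVP gives a barrier, counted from the separated molecules, that is 3.4 kcal/mol higher, in electronic energy in the gas phase. With B3LYP-D3(BJ)/def2-SVP as the reference, M06-2X/6-31G(d)//B3LYP-D3(BJ)/def2-SVP gives a barrier, counted from the separated molecules, that is 1.2 kcal/mol higher, in electronic energy in the gas phase.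

The medium comes last. Going from the gas phase to the SMD (solvation model based on density) continuum model of acetonitrile at B3LYP-D3(BJ)/def2-SVP, in electronic energy, lowers the barrier, counted from the separated molecules, by 1.7 kcal/mol. For the second medium, going from the gas phase to a conductor-like polarizable continuum model of toluene at B3LYP-D3(BJ)/def2-SVP, in electronic energy, moves the barrier, counted from the separated molecules, by 0.5 kcal/mol: the two values count as about the same.

Where does the step lead? The path shows a reaction energy of -70.3 kcal/mol in electronic energy between the minima at the two ends of the path at B3LYP-D3(BJ)/def2-SVP in the gas phase. The step has a reaction energy of -71.9 kcal/mol in electronic energy between the minima at the two ends of the path at ωB97M-V/def2-TZVP//B3LYP-D3(BJ)/def2-SVP in the gas phase.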